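`COC(OC)[C:8]1=[C:7](C(F)(F)F)[O:4][C:5](=[O:2])[C:6]1=[O:9]`

What becomes of the bonds O4-C5 and C5-C6 in `COC(OC)[C:8]1=[C:7](C(F)(F)F)[O:4][C:5](=[O:2])[C:6]1=[O:9]>>COC(OC)[C:8]([C:7](C(F)(F)F)=[O:4])=[C:6]=[O:9].[C-:5]#[O+:2]`?

As drawn, from left to right, this step is a loss of carbon monoxide from a furan-2,3-dione to an alpha-oxoketene.

Both bonds break, and these are the only two that do. On the left stands one molecule, a five-membered ring of C8, C7, O4, C5 and C6, with O2 as the carbonyl oxygen on C5 and O9 as the carbonyl oxygen on C6. C5 is held in that ring by exactly these two bonds, so their loss opens the ring and sets C5 free with O2.

What stands on the right? Two molecules. One is carbon monoxide, made of C5 and O2, drawn with a negative charge on C5 and a positive charge on O2. The other is the open-chain alpha-oxoketene: C6 and O9 are its ketene end, C7 and O4 its ketone group.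

Which bonds are new on the product side? No pair of atoms is joined there that was apart on the left. The new bonding lies between atoms already bonded: O4-C7 rises to a double bond, C6-C8 rises to a double bond, C5-O2 rises to a triple bond, and C8-C7 drops to a single bond.

What sits at the reacting atoms? C7 and C8 are the two ring carbons without a carbonyl oxygen. C7 bears the trifluoromethyl group, and C8 bears a dimethoxymethyl group, a carbon with one hydrogen and two methoxy groups.

Throughout this class one molecule becomes two; geometries, harmonic frequencies and energies are all computed at B3LYP-D3(BJ)/def2-SVP in the gas phase; each reaction energy is the difference between the separate, relaxed molecules of the two sides: what the product side has, less what the reactant side has. This step has an electronic reaction energy of 14.0 kcal/mol; with zero-point energy it stands at 10.0 kcal/mol: a correction of -4.0 kcal/mol. Every vibration keeps some energy even at absolute zero, its zero-point energy; where one molecule splits, some of its vibrations turn into translation and rotation of the two parts, which takes from the product side's zero-point energy. Class aside, over 8,144 computed steps in which one molecule becomes two, none larger than 24 non-hydrogen atoms, around a median of -3.8 kcal/mol, four in five of the corrections lie from -5.0 kcal/mol to -2.4 kcal/mol; a step of an unknown class can go by this: take 3.8 kcal/mol off its electronic reaction energy, give or take 1.4 kcal/mol. -4.3 kcal/mol is the median correction of 350 counted steps of this one class; four in five of them lie from -4.5 kcal/mol to -3.9 kcal/mol; this step lies inside that range. The reaction energy with zero-point energy of a further step of this class is estimated by its electronic reaction energy less 4.3 kcal/mol, the margin being 0.4 kcal/mol (how far that range reaches from its median); such a margin covers the correction alone and says nothing of how accurate either reaction energy is. For this step the count of molecules alone leads to 10.2 kcal/mol, the calculation to 10.0 kcal/mol: a gap of 0.2 kcal/mol, inside the count's margin of 1.4 kcal/mol. The class's rule on this step: 14.0 kcal/mol less 4.3 kcal/mol gives 9.7 kcal/mol, 0.3 kcal/mol from the computed 10.0 kcal/mol, inside the class's margin of 0.4 kcal/mol; the nearer estimate is the coarser one.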